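`C/[CH:1]=[CH:2]/[CH:3]=[CH:8]/Cl.NC(=O)[CH:6]=[CH2:9]`

Two bonds have to be made: C1-C6 forms and C8-C9 forms. No bond is broken outright. Reading the drawn structures, C1-C2, C3-C8 and C6-C9 each drop to a single bond, and C2-C3 rises to a double bond. The diene `C/[CH:1]=[CH:2]/[CH:3]=[CH:8]/Cl` bears a methyl group on C1 and a chlorine on C8; the alkene `[CH2:9]=[CH:6]C(N)=O` bears the amide group on C6, and C9 is its methylene end. The product `C[C@H]1C=C[C@@H](Cl)C[C@@H]1C(N)=O` is a six-membered ring. The whole change, with labels, is `C/[CH:1]=[CH:2]/[CH:3]=[CH:8]/Cl.NC(=O)[CH:6]=[CH2:9]>>C[C@H:1]1[CH:2]=[CH:3][C@@H:8](Cl)[CH2:9][C@@H:6]1C(N)=O`.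

What has to be known about the saddle point before any energy is quoted? Its shape and the level that found it. In the calculation the reacting atoms form a ring of six atoms there, with the diene s-cis and the approach exo. The saddle point and the minima on both sides were optimised at B3LYP-D3(BJ)/def2-SVP in the gas phase; each of the remaining levels is a single point on those structures.

How high is the barrier, and from what is it counted? A convention comes before the number: barriers are counted from the separated molecules; unless something else is named they are given in electronic energy, in the gas phase, at B3LYP-D3(BJ)/def2-SVP. The geometry's own level yields a 9.3 kcal/mol barrier in electronic energy above the separated molecules at B3LYP-D3(BJ)/def2-SVP in the gas phase.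

What does each of the three remaining levels say of the same step? One single point brings a 20.2 kcal/mol barrier in electronic energy above the separated molecules at B3LYP/6-31G(d)//B3LYP-D3(BJ)/def2-SVP in the gas phase. The next has a 13.4 kcal/mol barrier in electronic energy above the separated molecules at M06-2X/6-311+G(d,p)//B3LYP-D3(BJ)/def2-SVP in the gas phase. From the third comes a 15.9 kcal/mol barrier in electronic energy above the separated molecules at ωB97X-D/6-311+G(d,p)//B3LYP-D3(BJ)/def2-SVP in the gas phase.

And what of the energy of the reaction as a whole? The optimisation level itself has a -46.8 kcal/mol reaction energy in electronic energy between the separate, relaxed molecules of the two sides at B3LYP-D3(BJ)/def2-SVP in the gas phase. The single points bring, in the order used above, a -36.9 kcal/mol reaction energy in electronic energy between the separate, relaxed molecules of the two sides at B3LYP/6-31G(d)//B3LYP-D3(BJ)/def2-SVP in the gas phase, then a -49.2 kcal/mol reaction energy in electronic energy between the separate, relaxed molecules of the two sides at M06-2X/6-311+G(d,p)//B3LYP-D3(BJ)/def2-SVP in the gas phase, then a -49.7 kcal/mol reaction energy in electronic energy between the separate, relaxed molecules of the two sides at ωB97X-D/6-311+G(d,p)//B3LYP-D3(BJ)/def2-SVP in the gas phase.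

How far does each barrier stand from that of the geometry's own level? Going from B3LYP-D3(BJ)/def2-SVP to B3LYP/6-31G(d)//B3LYP-D3(BJ)/def2-SVP, in electronic energy in the gas phase, raises the barrier, counted from the separated molecules, by 11.0 kcal/mol. Going from B3LYP-D3(BJ)/def2-SVP to M06-2X/6-311+G(d,p)//B3LYP-D3(BJ)/def2-SVP, in electronic energy in the gas phase, raises the barrier, counted from the separated molecules, by 4.1 kcal/mol. Going from B3LYP-D3(BJ)/def2-SVP to ωB97X-D/6-311+G(d,p)//B3LYP-D3(BJ)/def2-SVP, in electronic energy in the gas phase, raises the barrier, counted from the separated molecules, by 6.6 kcal/mol.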